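Both reactions start from the same alkene, `[CH2:2]=[C:4](C)C`, whose C2 end bears two hydrogens and whose C4 end bears two methyl groups. The partner in each case is a nitrile oxide: `[O-:5][N+:6]#[C:7]Br` in the bromo member and `[CH:7]#[N+:6][O-:5]` in the hydrogen member. The one change is the group on C7, the carbon end of the dipole, and C7 is an atom that gains a bond. Two bonds form in each member, C7-C2 and O5-C4, while C2-C4 drops to a single bond and C7-N6 drops to a double bond. The atoms C7, N6, O5, C4 and C2 end up in one ring of five atoms, drawn as `CC1(C)CC(Br)=NO1` for the bromo member and `CC1(C)CC=NO1` for the hydrogen member.

The forecaster thought the deciding cost would be the bending of the linear carbon-nitrogen-oxygen unit. The forecaster reasoned that the unsubstituted dipole would be the easiest to bend. The forecaster thought that the lone pairs of bromine would make the bent arrangement more expensive. It reasoned that bromine would also lower the accepting orbital of the dipole and give extra interaction energy with the alkene. The forecaster judged that these gains would only partly cancel the distortion penalty. The forecaster expected the two barriers to lie close, with the hydrogen member slightly below the bromo member.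

Barriers are counted from the separated molecules; unless something else is named they are given in electronic energy, in the gas phase, at ωB97M-V/def2-TZVP//B3LYP-D3(BJ)/def2-SVP. On the ordering of the two barriers, the blind forecast that the hydrogen member would have the lower barrier does not hold: the barrier in electronic energy above the separated molecules at ωB97M-V/def2-TZVP//B3LYP-D3(BJ)/def2-SVP in the gas phase for the hydrogen member, 14.3 kcal/mol, is higher than that for the bromo member, 9.9 kcal/mol. The blind forecast of 1.5 kcal/mol for the gap by which the hydrogen member would lie below the other, both barriers taken in electronic energy above the separated molecules at ωB97M-V/def2-TZVP//B3LYP-D3(BJ)/def2-SVP in the gas phase, came out 5.9 kcal/mol too large. For the exchange of hydrogen for bromine on C7, the barrier in electronic energy above the separated molecules at ωB97M-V/def2-TZVP//B3LYP-D3(BJ)/def2-SVP in the gas phase of the bromo member lies 4.4 kcal/mol below that of the hydrogen member.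

Now the transition states of the two members. The varied group sits on one end of the forming C7-C2 bond, and that bond comes up next. By bond order is meant the Wiberg bond order in the IAO basis, by charge the IAO charge, at B3LYP-D3(BJ)/def2-SVP. The share of its change in bond order that C7-C2 has made at the transition state of the hydrogen member, 30%, is larger than that at the transition state of the bromo member, 24%. The other forming bond is O5-C4, and with it come the charges on the reacting atoms: the two members are about the same in the share of its change in bond order that O5-C4 has made, the charge on C7, the charge on O5, the charge on C2 and the charge on C4, all at the transition state. Placed on the path, the transition state is early in both members.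

The step ends in the ring of five atoms, where the reaction energy in electronic energy between the separate, relaxed molecules of the two sides at ωB97M-V/def2-TZVP//B3LYP-D3(BJ)/def2-SVP in the gas phase for the hydrogen member, -51.3 kcal/mol, is higher than that for the bromo member, -60.7 kcal/mol. A second pair of barriers stands beside the first: the barrier in electronic energy above the separated molecules at B3LYP-D3(BJ)/def2-SVP in the gas phase for the hydrogen member, 9.6 kcal/mol, is higher than that for the bromo member, 4.9 kcal/mol.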